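`CCC(=O)[C:2](=[CH2:6])[CH2:3][N+:9](C)(C)[O-:1]>>CCC(=O)[C:2]([CH2:6][O:1][N:9](C)C)=[CH2:3]`

`C[N+:9](C)([CH2:3][C:2](C(F)F)=[CH2:6])[O-:1]>>C[N:9](C)[O:1][CH2:6][C:2](C(F)F)=[CH2:3]`

Each of the two reactions drawn here, read from left to right, is a [2,3]-Meisenheimer rearrangement of an allylic amine oxide.

One change separates the two structures: the group on C2. The propanoyl member has a propanoyl group there, a ketone carbonyl bonded straight to C2 with an ethyl group beyond it; the difluoromethyl member has a difluoromethyl group, one carbon bearing two fluorines and a hydrogen. Everything else is shared. Each reactant is an amine oxide: N9 carries a formal plus charge, two methyl groups, O1 with a formal minus charge, and the allylic chain through C3. C3 is bonded to C2, and C2 is double-bonded to the terminal methylene C6. In both reactions C6-O1 forms and C3-N9 breaks. As drawn, C2-C6 drops to a single bond and C2-C3 rises to a double bond. Note for later: the varied group sits on C2, the middle atom of the allyl unit. C2 is in neither the forming bond nor the breaking one, but it is next to both C3 and C6, the carbons that are, and the group's own atoms stay out of every drawn change. The products are neutral: N9 stays bonded to O1 and its two methyl groups, O1 is bonded to C6, and C3 is the new terminal methylene.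

The two barriers have the same kind of zero: the reactant at its lowest located minimum; two barriers that lie 1.0 kcal/mol or less apart count as too close to call; the barriers are given in electronic energy, all of them at B3LYP-D3(BJ)/def2-SVP; no structure is optimised anew in the solvent model: the geometries are the gas-phase ones.

The propanoyl member comes to a barrier of 10.0 kcal/mol in the gas phase, the difluoromethyl member to one of 12.3 kcal/mol; between the two lies a gap of 2.3 kcal/mol, the propanoyl member being the lower.

In a conductor-like polarizable continuum model of acetonitrile one finds a barrier of 14.2 kcal/mol for the propanoyl member and of 17.0 kcal/mol for the difluoromethyl member: the propanoyl member has the lower barrier, by 2.8 kcal/mol.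

From the gas phase to the conductor-like model of acetonitrile the propanoyl member's barrier moves by +4.2 kcal/mol and the difluoromethyl member's by +4.7 kcal/mol; with its sign, as the difluoromethyl member's barrier less the propanoyl member's, the gap reads +2.3 kcal/mol and then +2.8 kcal/mol: a move of 0.5 kcal/mol.

With 196 pairs of 103 reactions of this class counted, a barrier's move has a median size of 4.2 kcal/mol, a gap's move one of 0.8 kcal/mol, and eight of ten gaps move by no more than 1.4 kcal/mol; of the 110 pairs whose gap is called in the gas phase, the order in the conductor-like model of acetonitrile is the same in 99, the reverse in none and too close to call in 11; the class's count takes in this pair too.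

As for a further pair of this class, the gap in the conductor-like model of acetonitrile is estimated as the gap in the gas phase, plus or minus 1.4 kcal/mol in eight cases of ten; a single barrier is another matter: its median move, 4.2 kcal/mol, is at least twice the gap's, 0.8 kcal/mol; none of these numbers says how accurate the continuum model is.

This pair's gap moves by 0.5 kcal/mol, within the allowance of 1.4 kcal/mol; the order of the two holds, with the propanoyl member the lower in the gas phase as in the conductor-like model of acetonitrile.

How often such an estimate holds was counted on some computed cases of the class; for further cases it may hold less often.

On the same geometries the more reliable ωB97M-V/def2-TZVP gives gas-phase barriers of 17.3 kcal/mol for the propanoyl member and 22.2 kcal/mol for the difluoromethyl member.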